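`C[C@H:2]1[CH:9]=[C:6](C2CCC2)[CH2:8][S:5]1(=O)=O>>C/[CH:2]=[CH:9]/[C:6](C1CCC1)=[CH2:8].O=[S:5]=O`

`C[C@@H:2]1[CH:9]=[C:6](c2ccccn2)[CH2:8][S:5]1(=O)=O>>C/[CH:2]=[CH:9]/[C:6](c1ccccn1)=[CH2:8].O=[S:5]=O`

The two reactions shown share their class: either one, taken from left to right as drawn, is a cheletropic loss of sulfur dioxide from a 3-sulfolene to a diene.

The change from one member to the other is the group on C6: the cyclobutyl member carries a saturated four-membered carbon ring there, the 2-pyridyl member a six-membered pyridine ring, attached through the ring carbon adjacent to its nitrogen. On the left-hand side of each reaction stands one molecule, a five-membered ring that contains a sulfone group. On the right-hand side stand two molecules, sulfur dioxide and an open-chain diene that bears the varied group. The bonds that are gone are C2-S5 and C8-S5, so S5 and its two oxygens form the separate molecule. C2-C9 rises to a double bond, C6-C8 rises to a double bond, and C9-C6, the double bond of the ring, drops to a single bond. On the left-hand side, the varied group sits on C6, a ring atom next to C8, and C8 carries one of the bonds to sulfur. On the right-hand side, it sits on C6 as an inner carbon of the diene, between the C6-C8 double bond and the C9-C6 single bond, with C8 as the methylene end.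

Lower means more negative or less positive, and a lower member is named only where the two differ by more than 1.0 kcal/mol; the four numbers rest on the structures optimised in the gas phase; the reaction energies compared are electronic ones, from the single level B3LYP-D3(BJ)/def2-SVP; right-hand side less left-hand side, taken between the separate, relaxed molecules of the two sides: that is either member's reaction energy. In the gas phase, 10.0 kcal/mol is computed as the reaction energy of the cyclobutyl member, 13.0 kcal/mol as that of the 2-pyridyl member: a difference of 3.0 kcal/mol, and the cyclobutyl member lies lower. The cyclobutyl member's reaction energy in a conductor-like polarizable continuum model of toluene amounts to 11.8 kcal/mol, the 2-pyridyl member's to 14.5 kcal/mol; the cyclobutyl member's reaction energy is the lower of the two, by 2.7 kcal/mol. On paper, the 2-pyridyl member's reaction forwards and the cyclobutyl member's backwards add up to an exchange, whose energy is the 2-pyridyl member's reaction energy less the cyclobutyl member's. The cyclobutyl member's reaction energy shifts by +1.8 kcal/mol between the gas phase and the conductor-like model of toluene; the 2-pyridyl member's shifts by +1.5 kcal/mol; the difference between the two changes by 0.3 kcal/mol, from +3.0 kcal/mol to +2.7 kcal/mol. The count for this class covers 365 pairs built from 285 reactions: by size, reaction energies shift by 1.7 kcal/mol in the median and differences change by 0.2 kcal/mol; eight in ten differences change by no more than 0.5 kcal/mol; a lower member can be named in the gas phase in 269 pairs: in the conductor-like model of toluene the same member is lower in 262, the other in none, and the call is too close in 7; that count includes this pair. In the case of one more pair from this class, the difference in the conductor-like model of toluene can be put equal to the one in the gas phase, a rule that is off by 0.5 kcal/mol or less eight times out of ten; of the 269 ranked pairs the ranking survives in 262; one reaction energy alone shifts by 1.7 kcal/mol in the median, at least double the 0.2 kcal/mol of a difference; agreement between the two settings is counted; the accuracy of the continuum model is a separate matter. This pair: a change of 0.3 kcal/mol in the difference, within the 0.5 kcal/mol that covers eight pairs in ten; in the gas phase as in the conductor-like model of toluene, the lower reaction energy belongs to the cyclobutyl member.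

How often such an estimate holds was counted on some computed cases of the class; for further cases it may hold less often.

B3LYP-D3(BJ)/def2-SVP puts the gas-phase reaction energies too low: on the same geometries ωB97M-V/def2-TZVP gives +18.8 kcal/mol for the cyclobutyl member and +20.8 kcal/mol for the 2-pyridyl member.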